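An answer to this question opens with the bonds that change, in the step as drawn: `C#CC[C@H]1C[C@H](n2cccc2[C:5](C)=[O:6])C(=O)O1.[RuH:1]<-1<-2<-3<-4<-56(<-[cH]7[cH]5[c]1(C(C)C)[cH]4[cH]3[c]27C)<-[NH2:4]CC[N]6S(c1ccc(cc1)C)(=O)=O>>C#CC[C@H]1C[C@H](n2cccc2[C@@H:5](C)[OH:6])C(=O)O1.[Ru:1]1<-2<-3<-4<-5<-6(<-[cH]7[c]2([cH]6[cH]3[c]4(C(C)C)[cH]57)C)[NH:4]CC[N]1S(c1ccc(cc1)C)(=O)=O`. As drawn, C5-H1 and O6-H4 form while Ru1-H1 and N4-H4 break. The labels sit on the metal complex and on the ketone alike. What happens here is the reduction of a carbonyl group by a ruthenium hydride and the amine bound beside it. At the start Ru1 bears cymene and a tosylated ethylenediamine. Behind coordinates and energies stands OrbMol v2, which is a neural network potential.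

The drawing can now be read partner by partner. In the metal complex, the cymene ring is held on Ru1 through its ring carbons and carries a methyl group and an isopropyl group. The diamine holds Ru1 through its tosylated nitrogen and through N4, closing a chelate ring. H1 is bonded to Ru1 as the hydride, and H4 is bonded to N4 as the proton, which puts the hydride and the proton on neighbouring atoms. In the ketone, C5 is double-bonded to O6 and carries a methyl group and a pyrrole ring. The pyrrole nitrogen bears a lactone, and that lactone carries a propargyl group; its stereocentres stay untouched in this step. At the end, C5 is a new stereocentre of a secondary alcohol, and the metal complex keeps its cymene ring and its diamine.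

The drawing leaves some questions open. Do the partners stay together as a unit, or do they drift apart? On which side of the carbonyl group does the hydride arrive? Do hydride and proton travel in a single stage, or does the hydride go first?

The answers follow in turn. The two drawn molecules form one complex at the start and at the end. The aromatic ring on C5 faces the ring ligand of Ru1, and the opposite arrangement was not computed. No bond lengths are given for the start and the end, as too few were checked. The saddle point carries the geometry of the answer. Ru1-H1 comes to 1.89 Å at the saddle, and C5-H1 is 1.22 Å at the transition state. N4-H4 is 1.18 Å at the saddle, and O6-H4 is 1.32 Å at the saddle. At the transition state the hydride lies nearer to carbon than to the metal but still bridges both, and the proton is on the move. The angle Ru1-H1-C5 is 154° in the transition structure, and at the transition state the angle N4-H4-O6 comes to 168°. At the saddle point O6-C5 measures 1.34 Å, and at the transition state Ru1-N4 comes to 2.09 Å. A stop on the way, at an ion pair in which only the hydride has moved, is not ruled out by this method, and it would mean a second saddle point.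

The energies come last. OrbMol v2 was fitted to ωB97M-V/def2-TZVPD, and a small network taught at that level on similar steps corrected its electronic energies. Electronic energies contain no zero-point energy, while a hydrogen moves in this step. Gas-phase electronic energy is meant, counted from the starting form. The forward path demands a climb of 16.5 kcal/mol to the saddle point. The start is one located arrangement of the partners, in one conformer, which need not be the lowest. The end lies 7.7 kcal/mol above the start, which leaves 8.8 kcal/mol for the reverse step.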